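In the step `COc1ccc([C:3]2=[CH:8][CH2:6]N(C)[CH2:9]2)cc1>>COc1ccc(-[c:3]2[cH:8][cH:6]n(C)[cH:9]2)cc1.[H][H]`, one bond has to be made, H6-H9, and two have to be broken, H6-C6 and C9-H9. The reactant holds a ring of five atoms: C3, C8, C6, the nitrogen and C9. The nitrogen carries a methyl group, C3 carries a para-methoxyphenyl group, and C3 and C8 share the one double bond of the ring as drawn. C6 and C9 are the two methylene carbons, each bonded to the nitrogen, so the two hydrogens that leave stand on the carbons on either side of that nitrogen. H9 is one of the two hydrogens on C9, and H6 is one of the two on C6. The second hydrogen on each of these carbons remains in the product. The departing pair ends as the small product `[H][H]`. With H9 and H6 gone, C6 and C9 each bear one hydrogen, and the double bonds of the ring are redrawn. C8-C3 drops to a single bond. C3-C9 rises to a double bond, and C6-C8 rises to a double bond. The ring of `COc1ccc(-[c:3]2[cH:8][cH:6]n(C)[cH:9]2)cc1` therefore holds two double bonds where the reactant holds one. It is a pyrrole ring, still of five atoms, with the methyl group on the nitrogen and the para-methoxyphenyl group on C3. Two carbon-hydrogen bonds are lost and one hydrogen-hydrogen bond is made, while the bonds to the nitrogen stay as drawn. The reactant alone passes over one saddle point to the two products. How high is that saddle point?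

Energies are electronic, at B3LYP-D3(BJ)/def2-SVP; the barrier is counted from the minimum at the reactant end of the path; each number in a solvent rests on single points at the gas-phase geometries and is set against the gas phase; 0.5 kcal/mol or less counts as about the same. The calculation gives the step a barrier of 46.0 kcal/mol in the gas phase. In the conductor-like model acetonitrile lowers the barrier by 1.3 kcal/mol and toluene lowers it by 0.7 kcal/mol. In SMD acetonitrile lowers the barrier by 1.1 kcal/mol and toluene lowers it by 0.3 kcal/mol: the second counts as about the same as in the gas phase. The conductor-like model and SMD lie within 0.5 kcal/mol of each other in the barrier, for each solvent. By charge is meant the IAO charge. The named atoms are the ring carbons C3, C6, C8 and C9 and the hydrogens H9 and H6: H6-H9 forms, H6-C6 and C9-H9 break, C6-C8 and C3-C9 rise to double bonds, and C8-C3 drops to a single bond. At the transition state the named atoms bear 0.19 e less charge, signs aside, than at the reactant end of the path. In every 100 steps computed alike whose named atoms bear over 0.10 e less charge, signs aside, at the transition state, acetonitrile in the conductor-like model lowers the barrier in 31, raises it in 33 and leaves it about the same in 36: this step belongs to the 31 with the lower barrier; in SMD acetonitrile lowers this step's barrier.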